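In the step drawn as `c1c(/C=N/O[C@H:3]2O[C@H]([C@@H]([C@@H]([C@@H:2]2[O:9][C:7](C)=[O:5])O)O)CO)c2c(cccc2)[nH]1>>[OH:5][C:7](=[O:9])C.O[C@H]1[C@H](CO)O[C:3](=[CH:2][C@H]1O)O/N=C/c1c2ccccc2[nH]c1`, the groups around the reacting atoms can be read directly: an acetate sits on C2 through O9, with C7 as its carbonyl carbon and O5 as its carbonyl oxygen. The neighbouring ring carbon C3 bears H3, the ring oxygen and a second oxygen. That second oxygen is bonded to a nitrogen, which is doubly bonded to a carbon on an indole ring. The reactant is built on a six-membered ring of five carbons and one oxygen, and this ring also carries two hydroxyl groups and a hydroxymethyl group.

In kind, the step is a loss of acetic acid from an acetate.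

The O5-H3 bond forms, and O9-C2 and C3-H3 break. In the drawn products C2-C3 rises to a double bond, C7-O9 becomes double and C7-O5 turns into a single bond.

From the structures one would expect charge separation at the saddle point, with O9-C2 stretched ahead of the transfer of H3. The forecaster expected positive charge to build at C2. It reasoned that C3 and the hydroxyl-bearing ring carbon beside C2 would destabilise that charge. It judged that the two oxygens on C3 would give the new double bond only slight stabilisation. It expected a further cost from the ring twisting to bring H3 and O9 closer. The forecaster concluded that these effects would raise the barrier. The forecaster pictured H3 near the centre between C3 and O5. It expected H3 to sit slightly nearer O5 because of the charge separation.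

A neural network potential named OrbMol v2 gave both geometries and energies. The potential approximates ωB97M-V with def2-TZVPD. A small network taught on like steps at the potential's target DFT level adjusted the electronic energies and left the geometries unchanged. Throughout, counting starts at the minimum on the reactant side, in gas-phase electronic energy. Bond orders are Wiberg's, taken from GFN2-xTB.

For the two bonds that break, the computation finds O9-C2 of length 1.44 Å in the path's first minimum and a C3-H3 distance of 1.09 Å at the start of the path. The transition state shows 1.27 Å for O5-H3 and 1.98 Å for O9-C2 and 1.35 Å for C3-H3. The guess of 1.29 Å for O5-H3 is 0.02 Å longer than the calculated value. The forecast of 1.33 Å for C3-H3 is 0.02 Å shorter than the calculated value. The new bond has O5-H3 of length 0.98 Å at the end of the path.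

H3 is shared in the saddle-point structure, with an O5-H3 bond order of 0.41 in the transition state and a C3-H3 bond order of 0.39. The acetate oxygen O9 keeps its contact to C2 with an O9-C2 bond order of 0.31. Within the acetate the computed structure has a C7-O5 bond order of 1.43 and a C7-O9 bond order of 1.45. The ring shows a C2-C3 bond order of 1.33.

How high is the climb? The step has a barrier that comes to 60.6 kcal/mol. The blind guess of 56.0 kcal/mol for the barrier lies 4.6 kcal/mol under the calculated value. The energy balance of the step is a reaction energy of 0.6 kcal/mol from one end of the path to the other, the products lying together as one complex. The path was followed from one initial conformer. Zero-point energy is not part of the electronic energies, while a hydrogen moves in this step. Not drawn is a hydrogen bond at all three points, from a hydroxyl hydrogen to O9.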